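`FC(F)(F)c1cccc([C:9]#[C:8][CH2:6][S:1][CH:3]=[CH2:2])c1`

An aryl ring bearing a trifluoromethyl group at the meta position sits on C9, one end of the triple bond C8-C9, and a methylene group, C6, stands between C8 and the sulfur S1. On the other side of S1 lies a vinyl group, with C3 bound to sulfur and C2 as its terminal methylene. The reaction as drawn is `FC(F)(F)c1cccc([C:9]#[C:8][CH2:6][S:1][CH:3]=[CH2:2])c1>>FC(F)(F)c1cccc([C:9]([CH2:2][CH:3]=[S:1])=[C:8]=[CH2:6])c1`.

Which bonds change? C2-C9 forms and S1-C6 breaks. C3-S1 rises to a double bond and C2-C3 drops to a single bond, while C6-C8 rises to a double bond and C8-C9 drops to a double bond. The reacting atoms form a ring of six atoms at the transition state. The step drawn here, read from left to right, is a propargyl Claisen-type [3,3]-sigmatropic rearrangement to an allene.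

What would one expect from these structures? The forecaster pictured a single cyclic transition state and expected no intermediate, so the path should run in one stage. The forecaster reasoned that the long, weak bond from S1 to C6 would lower the barrier. It expected the lone pairs on sulfur to make C2 a good nucleophilic end as well. Against that, bending the linear alkyne at C8 and C9 toward an allene should cost energy. The forecaster thought the aryl ring on C9 and its trifluoromethyl group would help take up electron density flowing from sulfur. From that balance the forecaster inferred a figure for the barrier. The forecaster reasoned that S1-C6 would be the weakest and longest link in the ring and that its loosening would lead the making of C2-C9. It expected a central transition state, midway between reactant and product.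

Now to the path itself, from the reactant end onward. Unless the sentence names something else, read every energy as electronic energy at B3LYP-D3(BJ)/def2-SVP in the gas phase and every barrier as measured from the minimum at the reactant end of the path. By bond order is meant the Wiberg bond order in the IAO basis, by charge the IAO charge. Where do C2-C9 and S1-C6 stand near the start? The point at 1% of the stretch of the path in which the bonds change has an electronic energy at B3LYP-D3(BJ)/def2-SVP in the gas phase of 8.0 kcal/mol above the minimum at the reactant end of the path, with 2.80 Å for C2-C9 (bond order 0.02), 1.91 Å for S1-C6 (0.88).

Where does the transition state lie? The transition state comes at 49% of the stretch of the path in which the bonds change. On its position, the blind forecast that the transition state would be central holds: the two forming and breaking bonds have made 48% of their change in bond order at the transition state, on average: by that measure (under 40% early, over 60% late) it is central; where it lies on the way, in per cent of the stretch, is another measure.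

Close by, what do C2-C9 and S1-C6 look like? The point at 51% of the stretch of the path in which the bonds change has an electronic energy at B3LYP-D3(BJ)/def2-SVP in the gas phase of 22.9 kcal/mol above the minimum at the reactant end of the path, with 2.09 Å for C2-C9 (bond order 0.41), 2.37 Å for S1-C6 (0.42).

How high is the barrier? The calculation gives a 29.0 kcal/mol barrier at ωB97M-V/def2-TZVP//B3LYP-D3(BJ)/def2-SVP in the gas phase, in electronic energy, above the minimum at the reactant end of the path. Right beside it stands a 22.9 kcal/mol barrier at B3LYP-D3(BJ)/def2-SVP in the gas phase, in electronic energy, above the minimum at the reactant end of the path. Turning to the height of the climb, the blind forecast of 27.0 kcal/mol for the barrier in electronic energy above the minimum at the reactant end of the path at B3LYP-D3(BJ)/def2-SVP in the gas phase turned out 4.1 kcal/mol too high.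

Do S1-C6 and C2-C9 change together or one after the other? S1-C6 is half changed at 46% of the stretch of the path in which the bonds change, and C2-C9 is half changed at 54% of that stretch. The blind forecast that S1-C6 would change before C2-C9 along the path has the numbers leaning in its favour: they put S1-C6 ahead, though not by enough on every measure for a firm call.

How many stages does the path have? The forecast that the path would run in one stage holds: the path has a single stage.

At 51% of the stretch of the path in which the bonds change, the path is not yet at its end: the energy there lies 29.1 kcal/mol above the minimum at the product end of the path. The step has a -6.2 kcal/mol reaction energy at B3LYP-D3(BJ)/def2-SVP in the gas phase, in electronic energy, between the minima at the two ends of the path.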